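Look at which groups sit on the reacting atoms in this reaction: `O=[N+]([O-])c1ccc([S@:8](=O)[O:4][CH2:1][C:3]#[CH:6])cc1>>O=[N+]([O-])c1ccc([S:8](=O)([CH:6]=[C:3]=[CH2:1])=[O:4])cc1`. As drawn, from left to right, this step is a [2,3] rearrangement of a propargyl sulfinate to an allenyl sulfone. What sits on sulfur? S8 carries a para-nitrophenyl ring, one oxygen drawn double and O4 drawn single, and its stereo mark in the reactant makes S8 a stereocentre. What lies on the far side of O4? You find C1, a methylene carbon, and C1 is joined to C3. C3 is tied by a triple bond to C6, the terminal alkyne carbon, which bears one hydrogen. Now you can trace the chain of reacting atoms: S8, O4, C1, C3, C6.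

Which bonds must change? C1-O4 breaks, and C6-S8 forms between the two ends of that chain. At the saddle point these five reacting atoms form a ring of five atoms. C3-C1 rises to a double bond. O4-S8 rises to a double bond as well. C6-C3, a triple bond in the reactant, is a double bond in the product.

And what is new in `[CH2:1]=[C:3]=[CH:6][S:8](=O)(=[O:4])c1ccc([N+](=O)[O-])cc1`? It has an allene unit, with C6, C3 and C1 in a row, and C1 is now a methylene end. S8 now bears C6, and with O4 it has two oxygens held by double bonds.

Counted from the reactant at its lowest located minimum: electronic energies, gas phase, geometries from B3LYP-D3(BJ)/def2-SVP throughout. The barrier of this step: 33.2 kcal/mol at B3LYP-D3(BJ)/def2-SVP; 28.5 kcal/mol at ωB97M-V/def2-TZVP; the move, -4.7 kcal/mol. In its class 85 steps are computed alike, median move -4.6 kcal/mol; eight of ten moves range from -6.4 kcal/mol to +0.5 kcal/mol: this step lies inside that span. The median move of the class, -4.6 kcal/mol, falls short of the allowance in size, so the allowance weighs more; for a next step computed alike expect the barrier at ωB97M-V/def2-TZVP within 5.1 kcal/mol of its barrier at B3LYP-D3(BJ)/def2-SVP plus the class's median: of the steps counted, eight of ten or more bear that out. Left as they are, this step's two barriers are 4.7 kcal/mol apart; the sum with the median is 28.6 kcal/mol, 0.1 kcal/mol the distance left: within the allowance. The 85 steps counted include this step.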